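In `C[c:5]1[n:3][n:4][cH:6][n:1][n:7]1`, a six-membered ring of four nitrogen atoms and two carbon atoms, a methyl group sits on C5 and a hydrogen on C6; these two carbons stand opposite each other in the ring, with N3 and N7 bonded to C5, and N4 and N1 bonded to C6. In `C[Se][CH:2]=[CH2:11]`, methyl vinyl selenide, the methylselanyl group and one hydrogen sit on C2, and C11 is a methylene end. The step is drawn as `C[c:5]1[n:3][n:4][cH:6][n:1][n:7]1.C[Se][CH:2]=[CH2:11]>>C[Se][C@H:2]1[C@@:5]2(C)[N:3]=[N:4][C@H:6]([N:1]=[N:7]2)[CH2:11]1`. As drawn, from left to right, this step is a Diels-Alder reaction of an azine with an alkene. The product `C[Se][C@H:2]1[C@@:5]2(C)[N:3]=[N:4][C@H:6]([N:1]=[N:7]2)[CH2:11]1` is a bicycle of eight ring atoms, with C5 and C6 as its bridgeheads. Two bonds are new on the product side. C5-C2 forms between the ring carbon that bears the methyl group and the alkene carbon that bears selenium, and C6-C11 forms between the ring carbon that bears hydrogen and the methylene end. C2-C11 drops to a single bond. N3-N4 and N7-N1 each rise to a double bond, while C5-N3, C5-N7, N1-C6 and N4-C6 each drop to a single bond. No pair of bonded atoms comes apart, and the product holds every atom of both molecules. One set of geometries, optimised at B3LYP-D3(BJ)/def2-SVP, serves both levels; the energies are electronic, in the gas phase; a reaction energy is the difference between the separate, relaxed molecules of the two sides. This step's reaction energy is -22.3 kcal/mol at B3LYP-D3(BJ)/def2-SVP and -16.8 kcal/mol at B3LYP-D3(BJ)/def2-TZVP: the reaction energy shifts by +5.5 kcal/mol. Within the class, over 586 counted steps, the shift has a median of +6.0 kcal/mol, eight of ten from +5.1 kcal/mol to +7.5 kcal/mol; among those counted, this step lies inside that span. On a further step of the class, add 6.0 kcal/mol to the value at B3LYP-D3(BJ)/def2-SVP, and the result estimates that step's reaction energy at B3LYP-D3(BJ)/def2-TZVP; 1.5 kcal/mol is the margin (how far that span reaches from its median); the margin tells how well the one level can stand in for the other in this class, not how accurate either is. This step by the rule: -22.3 kcal/mol plus 6.0 kcal/mol comes to -16.3 kcal/mol; the calculation at B3LYP-D3(BJ)/def2-TZVP has -16.8 kcal/mol, 0.5 kcal/mol away, inside the margin. With the geometries unchanged, a better level, ωB97M-V/def2-TZVP, gives this step a reaction energy of -24.9 kcal/mol.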